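`O=[CH:7][NH:4][CH2:3][CH2:2][OH:8]>>[NH:4]=[CH2:3].O=[CH2:7].[O:8]=[CH2:2]` Of the bonds that form or break in this fragmentation, has the bond between the two methylene carbons of the chain come furthest at the transition state? As drawn, the reactant `O=[CH:7][NH:4][CH2:3][CH2:2][OH:8]` is a formamide whose nitrogen bears a two-carbon chain ending in a hydroxyl group. It falls apart into the imine `[NH:4]=[CH2:3]` and two molecules of formaldehyde, `O=[CH2:7]` and `[O:8]=[CH2:2]`. C7-H8 forms, while O8-H8, C2-C3 and N4-C7 break; the reacting atoms form a ring of six atoms at the transition state. In the calculation, where the path ends, the product molecules lie side by side in one complex.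

Reactant end of the path, transition state, product end: in that order, the Wiberg orders (IAO basis, at B3LYP-D3(BJ)/def2-SVP) of the bonds that change: C7-H8 0.00, 0.53, 0.90; O8-H8 0.78, 0.28, 0.01; C2-C3 0.99, 0.25, 0.00; N4-C7 1.29, 0.89, 0.09; O8-C2 1.02, 1.61, 1.93; C3-N4 0.98, 1.49, 2.04. According to these computed orders, of the bonds that form or break, C2-C3, which breaks, has come furthest at the transition state, 75% of its change in bond order, and N4-C7, which breaks, least, 33%. C2-C3 joins the two methylene groups of the chain, and N4-C7 is the amide bond between the nitrogen and the formyl carbon.

In e, and once more in the order reactant end of the path, transition state, product end, the named atoms bear these IAO charges, at B3LYP-D3(BJ)/def2-SVP: H8 0.33, 0.19, 0.12; O8 -0.55, -0.38, -0.38; C2 -0.02, 0.02, 0.16; C3 -0.16, -0.18, -0.07; N4 -0.31, -0.19, -0.37; C7 0.30, 0.13, 0.16. N4 is the amide nitrogen, placed between the formyl group and the methylene carbon C3, and at the transition state N4 is more positive than at the reactant end of the path, by 0.12 e, and than at the product end, by 0.18 e. C7 is the formyl carbon, to which the hydroxyl hydrogen H8 becomes attached, and on the way to the transition state C7 has become more negative by 0.17 e: the largest such shift among the named atoms. O8 is the hydroxyl oxygen at the end of the chain, bonded to H8 and to the methylene carbon C2, and on the way to the transition state O8 has become more positive by 0.17 e: the largest such shift among the named atoms.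

The Wiberg orders of an atom's own changing bonds, summed at the reactant end of the path, then at the transition state, then at the product end: N4 (N4-C7 and C3-N4): 2.27, 2.38, 2.13, with its highest value at the transition state; C7 (C7-H8 and N4-C7): 1.29, 1.42, 0.99, with its highest value at the transition state; O8 (O8-H8 and O8-C2): 1.80, 1.89, 1.94, with a value at the transition state that is neither its lowest nor its highest by as much as 0.10. Highest at the transition state, by 0.10 or more against both ends, in 97, neither highest nor lowest by that much in 2, lowest in 1: that is how the sum of the orders of an atom's changing bonds stands in every 100 labelled nitrogen and oxygen atoms, in the steps computed for this set as this one was, that have two or more such bonds and are more positive at the transition state than at either end of the path; N4 is among the 97 with the highest sum at the transition state.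

For the passage of the hydroxyl hydrogen H8 to the formyl carbon with cleavage of the chain, the calculation gives a barrier of 94.8 kcal/mol in electronic energy above the minimum at the reactant end of the path at ωB97M-V/def2-TZVP//B3LYP-D3(BJ)/def2-SVP in the gas phase.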